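`C=[C:1]=[N:4]/[N:3]=[C:9](/C)O`

Student: If a paper quotes a barrier for this ring closure, how much does that number depend on the level it was obtained at?

Tutor: Start with the ring in which the bonds change. At the saddle point the reacting atoms C1, N4, N3 and C9 form a ring of four atoms. Read the whole step from the drawn structures: `C=[C:1]=[N:4]/[N:3]=[C:9](/C)O>>C=[C:1]1[N:4]=[N:3][C:9]1(C)O`. In the open chain `C=[C:1]=[N:4]/[N:3]=[C:9](/C)O`, C1 is the middle carbon of a cumulated unit, bonded to a terminal methylene carbon on one side and to N4 on the other. N4 is joined to N3, and N3 to C9, the carbon that carries the methyl group and the hydroxyl group. C9 and C1 are the two ends of this chain of four atoms, so joining them closes a ring. C9-C1 forms. C9-N3 drops to a single bond, N3-N4 rises to a double bond, and N4-C1 drops to a single bond. The methylene carbon stays doubly bonded to C1 and ends up outside the ring of `C=C1N=NC1(C)O`.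

The saddle point and the minima on both sides of it were optimised at B3LYP-D3(BJ)/def2-SVP, and each further level is a single point on those geometries. That leaves your question in sharper form. How high is the climb at the geometry's own level? What does each of the other levels make of it? What part does the dispersion term play?

A convention comes before any energy: unless something else is named, an energy here is an electronic energy at B3LYP-D3(BJ)/def2-SVP in the gas phase, and a barrier is counted from the minimum at the reactant end of the path.

Taking the levels one after another, the barrier in electronic energy above the minimum at the reactant end of the path in the gas phase, always with the saddle point and the minima on both sides as optimised at B3LYP-D3(BJ)/def2-SVP, comes to 63.0 kcal/mol at B3LYP-D3(BJ)/def2-SVP, 64.2 kcal/mol at B3LYP/def2-SVP and 65.4 kcal/mol at M06-2X/def2-TZVP.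

The reaction energy gets the same treatment. At the geometry's own level the calculation finds a reaction energy in electronic energy between the minima at the two ends of the path at B3LYP-D3(BJ)/def2-SVP in the gas phase that comes to 22.3 kcal/mol. With the dispersion term left out there is a reaction energy in electronic energy between the minima at the two ends of the path at B3LYP/def2-SVP//B3LYP-D3(BJ)/def2-SVP in the gas phase that comes to 23.7 kcal/mol. The third level yields a reaction energy in electronic energy between the minima at the two ends of the path at M06-2X/def2-TZVP//B3LYP-D3(BJ)/def2-SVP in the gas phase that comes to 18.9 kcal/mol.

Now the shifts of the barrier against the geometry's own level. As for the dispersion term, at B3LYP-D3(BJ)/def2-SVP, in electronic energy, the D3(BJ) dispersion term lowers the barrier, counted from the minimum at the reactant end of the path, by 1.2 kcal/mol. As for the third level, going from B3LYP-D3(BJ)/def2-SVP to M06-2X/def2-TZVP//B3LYP-D3(BJ)/def2-SVP, in electronic energy in the gas phase, raises the barrier, counted from the minimum at the reactant end of the path, by 2.3 kcal/mol.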